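Here is the step, and you start with its bonds: in `[H]/[N:2]=[C:4](\C)CC.C[C:5](C)([NH2:7])[CH3:1]>>C[C:5](C)=[NH:7].CC[C:4](C)([NH2:2])[CH3:1]`, C1-C4 and H7-N2 have to be made, and C5-C1 and N7-H7 have to be broken. Its class: steps of two public data sets, computed anew, in which bonds between the same elements form, break and change their order in the same pattern.

What are the two molecules on the left? You have `[H]/[N:2]=[C:4](\C)CC`, the imine of butanone: C4 carries a methyl group and an ethyl group and is joined by a double bond to N2, and N2 bears one hydrogen. Beside it stands `C[C:5](C)([CH3:1])[NH2:7]`, tert-butylamine: C5 carries three methyl groups, one of them C1, and the amino nitrogen N7, which bears two hydrogens, one of them H7. Neither molecule has a charge, and neither has a ring.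

What does the amine give up? It gives up the methyl carbon C1, bonded to C5, and the hydrogen H7, bonded to N7. Which atoms take them? C4, the imine carbon, takes C1, and the imine nitrogen N2 takes H7. Two changes of order remain: C5-N7 rises to a double bond, and C4-N2 drops to a single bond. Where are the reacting atoms at the saddle point? They form a ring of six atoms: C1, C4, N2, H7, N7 and C5, in that order.

And what is new on the right? One product is `C[C:5](C)=[NH:7]`, the imine of acetone, where C5 now bears two methyl groups and N7 one hydrogen. The other is `CC[C:4](C)([CH3:1])[NH2:2]`, where C4 now bears two methyl groups, the ethyl group and an amino group.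

The geometries come from B3LYP-D3(BJ)/def2-SVP; the barriers, electronic energies in the gas phase, count from the separated molecules. This step's barrier is 77.6 kcal/mol at B3LYP/def2-SVP and 68.6 kcal/mol at B3LYP-D3(BJ)/def2-SVP: it moves by -9.0 kcal/mol. For that change the class's median is -7.2 kcal/mol over 88 steps computed alike; eight of ten lie between -8.4 kcal/mol and -5.7 kcal/mol; this step lies under the lower end of that span. What to allow for on a next step of this class computed alike: 1.5 kcal/mol around the barrier at B3LYP/def2-SVP with the class's median added, as in eight of ten or more of these steps. For this step the sum did not come within the allowance: 70.4 kcal/mol, 1.8 kcal/mol from its barrier at B3LYP-D3(BJ)/def2-SVP; taken as it is, the barrier at B3LYP/def2-SVP misses that at B3LYP-D3(BJ)/def2-SVP by 9.0 kcal/mol; this step is one of the 88 steps counted.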